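Which bonds change between the labelled atoms of the step `C/[C:5](N)=[CH:4]/[N:6]=[CH:1]/C>>C[C:5]1(N)[CH:4]=[N:6][CH:1]1C`, and where does the barrier of this step stand among the steps of its class? A class here gathers steps in which the same bonds change; in this step a carbon-carbon bond forms, a carbon-nitrogen single bond becomes a double bond, a carbon-carbon double bond becomes a single bond and a carbon-nitrogen double bond becomes a single bond; its fellow members are steps that start from one molecule, from a public data set, recomputed here. Of a structure only the changing bonds, and which of them have an atom in common, decide on membership; 10 non-hydrogen atoms is the largest member's size. The bond C5-C1 has to be made, while C5-C4 drops to a single bond, C4-N6 rises to a double bond and C1-N6 drops to a single bond. The reactant is an open chain in which C5, C4, N6 and C1 stand in a row, with a double bond at each end of the row and a single bond between C4 and N6. C5 bears a methyl group and an amino group. C4 bears one hydrogen, N6 bears none, and C1 bears one hydrogen and a methyl group. The new bond joins the two ends of the row, C5 and C1. At the saddle point the reacting atoms form a ring of four atoms. The product holds a four-membered ring of three carbon atoms and one nitrogen atom, with its one double bond between C4 and N6. C5 is now a saturated ring carbon with four non-hydrogen neighbours, and C1 is a saturated ring carbon bonded to the nitrogen. Barriers from the minimum at the reactant end of the path, in electronic energy, in the gas phase, on geometries optimised at B3LYP-D3(BJ)/def2-SVP. This step's barrier reads 47.2 kcal/mol at B3LYP/def2-SVP and 46.0 kcal/mol at B3LYP-D3(BJ)/def2-SVP, a move by -1.2 kcal/mol. For that change the class's median is -0.3 kcal/mol over 289 steps computed alike; eight of ten lie between -0.8 kcal/mol and +0.1 kcal/mol; this step lies under the lower end of that span. The class's median move is small, -0.3 kcal/mol, so it is the allowance that counts; the barrier at B3LYP-D3(BJ)/def2-SVP of a next step computed alike is estimated by its barrier at B3LYP/def2-SVP with the class's median added, give or take 0.5 kcal/mol: eight of ten or more of the counted steps lay inside. Two distances for this step: 1.2 kcal/mol between its barriers at B3LYP/def2-SVP and at B3LYP-D3(BJ)/def2-SVP as they stand, 0.9 kcal/mol once the median is added (46.9 kcal/mol): the latter is outside the allowance. The 289 steps counted include this step.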